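Let us begin with what the forecaster could see: the two structures, the bonds that change, the level and the medium. It could not see a single energy, length, bond order or charge from the calculation. We put the step on the board: `C[C:6](=[O:7])[C@@:4](O)([O-:5])[CH:1](F)F>>C[C@:6]([O-:7])([C:4](O)=[O:5])[CH:1](F)F`.

As drawn, from left to right, this step is a 1,2-shift of a carbon group in the hydroxide adduct of an aliphatic 1,2-diketone, the migration step of the benzilic acid rearrangement.

Let us read the left side slowly. C4 carries a hydroxyl group, the negatively charged oxygen O5, the difluoromethyl carbon C1 and the neighbouring carbon C6. C6 is a ketone carbon, double-bonded to O7, and it also bears a methyl group. On the right, C1 is bonded to C6, O7 carries the negative charge, and C4 is a carboxylic acid carbon that keeps its hydroxyl group. So C1-C6 forms and C4-C1 breaks, while O5-C4 rises to a double bond and C6-O7 drops to a single bond.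

Now we follow the forecaster through the structures. The forecaster reasoned that O5 would push electron density into C4-C1, and that O7 would accept the pair displaced by the new bond. The forecaster judged that the difluoromethyl group would migrate reluctantly because it would have no lone pair or pi system to help the bridging carbon, a premise that is partly mistaken: C1 itself has no lone pair, but its fluorines do. It reasoned that the step would be downhill overall, and it thought this would balance the presumed poor migrating aptitude in its barrier. The forecaster pictured C1 as a bridge between C4 and C6. It argued that C4-C1 should be stretched well beyond a normal single bond, and that C1-C6 should be slightly longer. The forecaster reasoned that the downhill energy would pull the saddle a little toward the reactant side, but that the bridging geometry would force near symmetry. It concluded that the transition state should be central.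

Now we turn to the calculation. The search ends on a saddle point with a single imaginary frequency of 267i cm-1.

How far does the old bond stretch? The reactant has a C4-C1 distance of 1.55 Å at the reactant end of the path. The saddle point has a C4-C1 distance of 2.15 Å at the transition state. The forecast of 1.95 Å for C4-C1 is 0.20 Å shorter than the calculated value.

Now the new bond. The product has a C1-C6 distance of 1.55 Å at the product end of the path. The saddle point has a C1-C6 distance of 2.27 Å at the transition state. The forecast of 2.05 Å for C1-C6 is 0.22 Å shorter than the calculated value.

Distances alone leave open how far each bond has come, so we need a second measure: by bond order is meant the Wiberg bond order in the IAO basis, by charge the IAO charge, at B3LYP-D3(BJ)/ma-def2-SVP (with p functions on hydrogen). The saddle point has a C4-C1 bond order of 0.31 at the transition state and a C1-C6 bond order of 0.24. Across the two carbon-oxygen bonds of the step, the same structure has an O5-C4 bond order of 1.50 and a C6-O7 bond order of 1.57. C4-C1 has covered 65% of the way to its product bond order. C1-C6 has covered 25% of the way to its product bond order. The two forming and breaking bonds have made 45% of their change in bond order on average.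

On the look of the saddle point, the blind forecast that the transition state would be central holds: the saddle point is central. We write beside it a synchronicity of 0.56 at the transition state. C4-C1 is further along than C1-C6 at the transition state. The path runs in one stage.

What does the motion across the saddle look like? Of the stretching of the two forming and breaking bonds in the imaginary mode, C4-C1 makes up 63%.

We still owe the board its energies. What follows is enthalpy at ωB97M-V/def2-TZVP on geometries from B3LYP-D3(BJ)/ma-def2-SVP (with p functions on hydrogen) in a conductor-like polarizable continuum model of water wherever nothing else is named, with each barrier counted from the reactant at its lowest located minimum; the geometries were optimised in that medium too. For the step as a whole, the calculation has a reaction energy in enthalpy between the separate, relaxed molecules of the two sides at ωB97M-V/def2-TZVP//B3LYP-D3(BJ)/ma-def2-SVP (with p functions on hydrogen) in a conductor-like polarizable continuum model of water that comes to -5.2 kcal/mol.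

How high is the climb, then? The barrier in enthalpy above the reactant at its lowest located minimum in a conductor-like polarizable continuum model of water, always with the saddle point and the minima on both sides as optimised at B3LYP-D3(BJ)/ma-def2-SVP (with p functions on hydrogen), comes to 22.7 kcal/mol at B3LYP-D3(BJ)/ma-def2-SVP (with p functions on hydrogen), 21.3 kcal/mol at B3LYP-D3(BJ)/def2-TZVP, 23.1 kcal/mol at PBE0-D3(BJ)/def2-TZVP, 25.3 kcal/mol at ωB97X-D/def2-TZVP and 26.4 kcal/mol at ωB97M-V/def2-TZVP. The blind forecast of 22.0 kcal/mol for the barrier in enthalpy above the reactant at its lowest located minimum at ωB97M-V/def2-TZVP//B3LYP-D3(BJ)/ma-def2-SVP (with p functions on hydrogen) in a conductor-like polarizable continuum model of water lies 4.4 kcal/mol under the calculated value.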